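The bonds to be made and broken stand in the drawn step `C[Si](C)(C)C[CH2:8][CH2:2][S@:4](C)=[O:1]>>C[S:4][OH:1].C[Si](C)(C)C[CH:8]=[CH2:2]`: H8-O1 forms, H8-C8 breaks and C2-S4 breaks. O1 is bonded to S4, S4 to C2 and C2 to C8, so H8 travels from a carbon of the chain to the oxygen. C8-C2 rises to a double bond, and S4-O1 drops to a single bond. Two molecules leave the step: `C[S:4][OH:1]`, which holds S4, O1 and H8, and `[CH2:2]=[CH:8]C[Si](C)(C)C`, which keeps the trimethylsilylmethyl group on C8.

The step drawn here, read from left to right, is a sulfoxide syn elimination.

How high is the saddle point of this step? The question needs a convention before it has an answer. The level is ωB97M-V/def2-TZVP//B3LYP-D3(BJ)/def2-SVP in the gas phase and the energies are given in electronic energy, unless something else is named; a barrier is counted from the reactant at its lowest located minimum. Under this convention, the calculation finds a 35.4 kcal/mol barrier in electronic energy above the reactant at its lowest located minimum at ωB97M-V/def2-TZVP//B3LYP-D3(BJ)/def2-SVP in the gas phase.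

What happens to that number when the kind of energy changes? Zero-point energy is the energy of vibration that every structure keeps even at absolute zero. Counting it leads to a 30.9 kcal/mol barrier in electronic energy with zero-point energy above the reactant at its lowest located minimum at ωB97M-V/def2-TZVP//B3LYP-D3(BJ)/def2-SVP in the gas phase. Enthalpy brings a 31.1 kcal/mol barrier in enthalpy above the reactant at its lowest located minimum at ωB97M-V/def2-TZVP//B3LYP-D3(BJ)/def2-SVP in the gas phase. Free energy brings a 30.2 kcal/mol barrier in free energy (harmonic, 1 atm) above the reactant at its lowest located minimum at ωB97M-V/def2-TZVP//B3LYP-D3(BJ)/def2-SVP in the gas phase. The treatment of the low modes is another choice, and it yields a 30.4 kcal/mol barrier in free energy (low modes after Grimme, 1 atm) above the reactant at its lowest located minimum at ωB97M-V/def2-TZVP//B3LYP-D3(BJ)/def2-SVP in the gas phase. The standard state comes last, with a 30.2 kcal/mol barrier in free energy (harmonic, 1 M) above the reactant at its lowest located minimum at ωB97M-V/def2-TZVP//B3LYP-D3(BJ)/def2-SVP in the gas phase and a 30.4 kcal/mol barrier in free energy (low modes after Grimme, 1 M) above the reactant at its lowest located minimum at ωB97M-V/def2-TZVP//B3LYP-D3(BJ)/def2-SVP in the gas phase.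

A second ladder of these terms starts from the level of the geometries. Going from electronic energy to electronic energy with zero-point energy at B3LYP-D3(BJ)/def2-SVP in the gas phase lowers the barrier, counted from the reactant at its lowest located minimum, by 4.5 kcal/mol. Going from electronic energy to enthalpy at B3LYP-D3(BJ)/def2-SVP in the gas phase lowers the barrier, counted from the reactant at its lowest located minimum, by 4.3 kcal/mol. Going from electronic energy to free energy (harmonic, 1 atm) at B3LYP-D3(BJ)/def2-SVP in the gas phase lowers the barrier, counted from the reactant at its lowest located minimum, by 5.2 kcal/mol.

What becomes of the barrier when the geometries stay as they are and the electronic method changes? On the geometries optimised at B3LYP-D3(BJ)/def2-SVP, the saddle point's and those of the minima on both sides, the barrier in electronic energy above the reactant at its lowest located minimum in the gas phase comes to 25.0 kcal/mol at B3LYP-D3(BJ)/def2-SVP, 26.2 kcal/mol at B3LYP/6-31G(d), 28.7 kcal/mol at B3LYP-D3(BJ)/6-31G(d), 32.0 kcal/mol at PBE0-D3(BJ)/def2-TZVP and 35.4 kcal/mol at ωB97M-V/def2-TZVP. Each of these values can also be read as a shift from the level of the geometries. Going from B3LYP-D3(BJ)/def2-SVP to B3LYP/6-31G(d)//B3LYP-D3(BJ)/def2-SVP, in electronic energy in the gas phase, raises the barrier, counted from the reactant at its lowest located minimum, by 1.2 kcal/mol. Going from B3LYP-D3(BJ)/def2-SVP to B3LYP-D3(BJ)/6-31G(d)//B3LYP-D3(BJ)/def2-SVP, in electronic energy in the gas phase, raises the barrier, counted from the reactant at its lowest located minimum, by 3.7 kcal/mol. Going from B3LYP-D3(BJ)/def2-SVP to PBE0-D3(BJ)/def2-TZVP//B3LYP-D3(BJ)/def2-SVP, in electronic energy in the gas phase, raises the barrier, counted from the reactant at its lowest located minimum, by 7.0 kcal/mol.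

And what does a surrounding continuum do to the barrier? Going from the gas phase to a conductor-like polarizable continuum model of acetonitrile at B3LYP-D3(BJ)/def2-SVP, in electronic energy, raises the barrier, counted from the reactant at its lowest located minimum, by 2.1 kcal/mol, while going from the gas phase to the SMD (solvation model based on density) continuum model of acetonitrile at B3LYP-D3(BJ)/def2-SVP, in electronic energy, raises the barrier, counted from the reactant at its lowest located minimum, by 1.2 kcal/mol. In the other solvent, going from the gas phase to a conductor-like polarizable continuum model of toluene at B3LYP-D3(BJ)/def2-SVP, in electronic energy, raises the barrier, counted from the reactant at its lowest located minimum, by 1.1 kcal/mol, while going from the gas phase to the SMD (solvation model based on density) continuum model of toluene at B3LYP-D3(BJ)/def2-SVP, in electronic energy, moves the barrier, counted from the reactant at its lowest located minimum, by 0.1 kcal/mol, which counts as about the same.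

Where does the step lead once the saddle point is passed? The step shows a 1.9 kcal/mol reaction energy in electronic energy between the minima at the two ends of the path at B3LYP-D3(BJ)/def2-SVP in the gas phase. The step has a 9.2 kcal/mol reaction energy in electronic energy between the minima at the two ends of the path at ωB97M-V/def2-TZVP//B3LYP-D3(BJ)/def2-SVP in the gas phase.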